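Trust nothing yet but the drawing: `C1C[N+:4]([O-:6])=[CH:5]C1.C[C:8](C)=[CH:7]C(=O)C(F)(F)F>>C[C:8]1(C)[C@@H:5]2CCC[N:4]2[O:6][C@H:7]1C(=O)C(F)(F)F`. On the left, N4 sits in a ring of five atoms and bears the formal positive charge. O6 hangs on N4 and bears the formal negative charge. C5 is the ring carbon double-bonded to N4, and it carries one hydrogen and a ring methylene. In the other molecule, C8 carries two methyl groups, while C7 carries one hydrogen and the trifluoroacetyl group. C8 and C7 share the double bond.

The step drawn here, read from left to right, is a 1,3-dipolar cycloaddition of a nitrone to an alkene.

What does the right-hand side demand? Two bonds form: C5-C8 and O6-C7. C5-N4 drops to a single bond, and C8-C7 drops to a single bond. In the product, neither N4 nor O6 bears a formal charge, and the two methyl groups stay on C8, now bonded to C5. The trifluoroacetyl group stays on C7, now bonded to O6. That much is bookkeeping. The arrow tells us nothing of how high the way is, where its summit stands, or how the two new bonds share the work, and a drawing offers no evidence on any of these. The calculation follows the exo transition state, s-cis at the carbonyl group on C7, with the reacting atoms in a ring of five atoms.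

The setting, unless another is named: electronic energy, B3LYP-D3(BJ)/def2-SVP, the gas phase, with a barrier measured from the complex of the two partners. By bond order is meant the Wiberg bond order in the IAO basis, by charge the IAO charge.

Begin with the atom pairs themselves. How far apart do C5 and C8 stand, and O6 and C7? At 1% of the stretch of the path in which the bonds change, the electronic energy at B3LYP-D3(BJ)/def2-SVP in the gas phase is 8.0 kcal/mol above the complex of the two partners, with C5-C8 at 2.65 Å (bond order 0.07), O6-C7 at 2.62 Å (0.04).

Where, then, does the summit lie? 42% of the stretch of the path in which the bonds change lies before the transition state. And how high is it? The climb comes out as a barrier that comes to 19.9 kcal/mol above the complex of the two partners, in electronic energy at B3LYP-D3(BJ)/def2-SVP in the gas phase. Beside it stands a barrier that comes to 22.9 kcal/mol above the complex of the two partners, in electronic energy at ωB97M-V/def2-TZVP//B3LYP-D3(BJ)/def2-SVP in the gas phase.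

A place on the stretch is one thing, but how far have the two forming bonds actually come at that summit? At the transition state the two forming bonds stand, on average, at 42% of their change in bond order; under 40% counts as early and over 60% as late, so it is central; the per cent of the stretch measures something else, the place on the way.

Now the claim that a drawing invites and cannot prove: do C5-C8 and O6-C7 change together, or one after the other? Along the path O6-C7 lags behind C5-C8. Along the path the bonds change in one stage. A sceptic wants that in figures: by what point has each bond made half of its change? C5-C8 has made half of its change by 38% of the stretch of the path in which the bonds change, and O6-C7 has made half of its change by 69% of that stretch.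

What do C5-C8 and O6-C7 look like on the far side of the summit? At 73% of the stretch of the path in which the bonds change, the electronic energy at B3LYP-D3(BJ)/def2-SVP in the gas phase is 16.8 kcal/mol above the complex of the two partners, with C5-C8 at 1.63 Å (bond order 0.85), O6-C7 at 1.97 Å (0.54).

At 73% of that stretch the path is not yet at its end: the energy there lies 21.2 kcal/mol above the minimum at the product end of the path. For the whole step, the calculation finds a reaction energy that comes to -4.4 kcal/mol between the minima at the two ends of the path, in electronic energy at B3LYP-D3(BJ)/def2-SVP in the gas phase. This step's reaction energy is better taken from ωB97M-V/def2-TZVP, which on the same geometries gives -14.0 kcal/mol.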